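I start with what the forecaster could see. It had the two structures, the bonds that change, the method and the medium. It had no energy, no distance and no bond order from the calculation.

So I look at the same drawing. The open chain is `C[C:9](/[C:8](O)=[CH:1]\O)=[CH:3]\N`. The ring is `C[C:9]1=[C:8](O)[C@H:1](O)[C@@H:3]1N`. C3 bears the amino group. C1 bears a hydroxyl group. C9 bears the methyl group and C8 the second hydroxyl group. The chain runs C3, C9, C8, C1. Its two ends are C1 and C3. C1-C3 forms, so a ring of four atoms closes. C8-C1 drops to a single bond. C9-C3 drops to a single bond. C8-C9 rises to a double bond. Nothing breaks.

Now the reasoning from the structures alone. The forecaster reasoned that the amino and hydroxyl groups at the chain ends should ease the closing bond somewhat. It reasoned that a small ring is costly to build, and that two conjugated double bonds would be exchanged for one isolated double bond and one new single bond. The forecaster concluded that the step should be uphill and that the climb should stay high. The forecaster argued that a product lying above the reactant should pull the transition state toward the ring. It expected the closing distance to be longer than a single bond but already inside a nonbonded contact. The forecaster judged that the uphill character should push that distance toward the ring side.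

I turn to the geometry. At the saddle point the calculation gives C1-C3 at 2.22 Å at the transition state. In the closed ring it gives C1-C3 at 1.59 Å at the product end of the path.

How far has the bonding moved at that point? One convention is needed for this: by bond order is meant the Wiberg bond order in the IAO basis, by charge the IAO charge, at B3LYP-D3(BJ)/def2-SVP. The calculation gives C1-C3 with a bond order of 0.46 at the transition state. As for progress, C1-C3 has covered 47% of the way to its product bond order. The ring's other three bonds come out as C8-C1 with a bond order of 1.26, C8-C9 with a bond order of 1.46 and C9-C3 with a bond order of 1.24. On the course of the path, along the path the bonds change in one stage.

Do the two ends take up charge? The calculation gives -0.03 e on C1 at the reactant end of the path and -0.04 e on C3. At the saddle point it gives -0.04 e on C1 at the transition state and -0.02 e on C3.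

Now I need energies. One convention for them: barriers are counted from the minimum at the reactant end of the path; unless something else is named they are given in electronic energy, in the gas phase, at ωB97M-V/def2-TZVP//B3LYP-D3(BJ)/def2-SVP. The calculation gives a barrier of 37.7 kcal/mol in electronic energy above the minimum at the reactant end of the path at ωB97M-V/def2-TZVP//B3LYP-D3(BJ)/def2-SVP in the gas phase. For the balance between chain and ring it gives a reaction energy of 1.2 kcal/mol in electronic energy between the minima at the two ends of the path at ωB97M-V/def2-TZVP//B3LYP-D3(BJ)/def2-SVP in the gas phase.

I go through the items one at a time. On the height of the climb: the blind forecast of 38.0 kcal/mol for the barrier in electronic energy above the minimum at the reactant end of the path at ωB97M-V/def2-TZVP//B3LYP-D3(BJ)/def2-SVP in the gas phase came out 0.3 kcal/mol too high, which counts as a hit. On the closing distance: the blind forecast of 2.15 Å for C1-C3 at the transition state came out 0.07 Å too short, which counts as a hit. On the place of the saddle point along the path: the blind forecast that the transition state would be late does not hold: the transition state is central.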